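Picture what the forecaster had on the desk: the structures, the bonds that change, the level, the medium and the question. What it lacked was every number of the calculation. You get the same view now, and here it is: `CC(C)(C)/[C:5](=[CH:1]/[C:7](C)=[N:2]/C)[CH3:4]>>CC(C)(C)[C:5](/[CH:1]=[C:7](/C)[NH:2]C)=[CH2:4]`.

The step drawn here, read from left to right, is a [1,5] sigmatropic shift of hydrogen from a methyl group, cis to the imine carbon and facing the lone pair of nitrogen, to the nitrogen of a 1-azadiene, giving a dienamine.

Read the left side with me. C5 carries a tert-butyl group and the methyl carbon C4, and it is doubly bonded to C1. C1 bears one hydrogen and is joined to C7. C7 carries a methyl group and is doubly bonded to N2, and N2 carries a methyl group of its own. On the right side, H4 has moved from C4 to N2.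

What must change? H4-N2 forms and H4-C4 breaks. C4-C5 rises to a double bond, and so does C1-C7. C5-C1 drops to a single bond, and so does C7-N2. So the whole change runs along one chain of atoms, from C4 to N2.

What would someone make of this with no computer at hand? Take the barrier. The forecaster reasoned that the open chain would have to fold into a quasi-ring. It reasoned that the hydrogen would be shared between two atoms at the saddle point, with neither bond complete. The forecaster judged that these two demands would set the height of the barrier. It argued that a nitrogen terminus should lower the barrier somewhat against the all-carbon version. The lone pair would be a good acceptor for the hydrogen, and the new bond to nitrogen would be strong.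

Where should the transition state lie? The forecaster expected the step to be close to thermoneutral, since the product would keep full conjugation. It concluded that the transition state would be central. It reasoned that the hydrogen would stand somewhat closer to nitrogen than to carbon, since bonds from nitrogen to hydrogen would be shorter than bonds from carbon to hydrogen.

Now the calculation. Before any energy, you need the convention: energies are given in free energy (low modes after Grimme, 1 M) at ωB97M-V/def2-TZVP//B3LYP-D3(BJ)/def2-SVP in the gas phase and a barrier is counted from the minimum at the reactant end of the path, unless something else is named. How high is the climb, then? The calculation finds a 25.0 kcal/mol barrier at ωB97M-V/def2-TZVP//B3LYP-D3(BJ)/def2-SVP in the gas phase, in free energy (low modes after Grimme, 1 M), above the minimum at the reactant end of the path. The blind forecast of 33.0 kcal/mol for the barrier in free energy (low modes after Grimme, 1 M) above the minimum at the reactant end of the path at ωB97M-V/def2-TZVP//B3LYP-D3(BJ)/def2-SVP in the gas phase came out 8.0 kcal/mol too high. Next comes a 3.2 kcal/mol reaction energy at ωB97M-V/def2-TZVP//B3LYP-D3(BJ)/def2-SVP in the gas phase, in free energy (low modes after Grimme, 1 M), between the minima at the two ends of the path.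

What does the moving hydrogen look like at the top of the climb? The optimised structure there has a single imaginary frequency of 1760i cm-1. Of the stretching of the two forming and breaking bonds in the imaginary mode, H4-N2 makes up 52%.

Take the carbon side. It opens with H4-C4 at 1.10 Å at the reactant end of the path. Then you read H4-C4 at 1.39 Å at the transition state. The forecast of 1.40 Å for H4-C4 came out 0.01 Å too long, which counts as a hit.

And the nitrogen side? It closes with H4-N2 at 1.02 Å at the product end of the path. Beside that stands H4-N2 at 1.31 Å at the transition state. The forecast of 1.30 Å for H4-N2 came out 0.01 Å too short, which counts as a hit.

For the look of the transition state you need bond orders and charges, and here by bond order is meant the Wiberg bond order in the IAO basis, by charge the IAO charge, at B3LYP-D3(BJ)/def2-SVP. The two bonds to H4 show a bond order of 0.45 for H4-N2 at the transition state and a bond order of 0.45 for H4-C4. The heavy-atom frame has a bond order of 1.31 for C4-C5 beside a bond order of 1.30 for C1-C7. Its remaining pair shows a bond order of 1.47 for C5-C1 and a bond order of 1.51 for C7-N2.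

What about the charges? On the hydrogen itself you find a charge of 0.16 e on H4 at the reactant end of the path beside a charge of 0.21 e on H4 at the transition state. The carbon it departs shows a charge of -0.39 e on C4 at the reactant end of the path and a charge of -0.47 e on C4 at the transition state. The nitrogen it reaches shows a charge of -0.31 e on N2 at the reactant end of the path and a charge of -0.28 e on N2 at the transition state.

How far along is each bond? H4-N2 has made 50% of its change in bond order, and H4-C4 has made 53% of its change in bond order. H4-C4 and H4-N2 are about equally far along at the transition state. As for the path as a whole, the path has a single stage. Taking stock of the bonds, the two forming and breaking bonds have made 52% of their change in bond order on average at the transition state. The blind forecast that the transition state would be central holds: the transition state is central.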